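`C([CH2:4][N:3]1[CH2:8][C@H:5]([O:6][C@H:2]([CH3:1])[CH2:7]1)[CH3:9])(=O)Nc1sccc1C(N)=O`

Start at the primary amide on the thiophene ring. The neighbouring ring carbon carries a second amide through its nitrogen, and that amide's carbonyl leads to the methylene C4, which lands on N3 of the saturated ring. Go round that ring as N3-C7-C2-O6-C5-C8 and back to N3, with O6 across from N3, the methyl C1 on C2 and the methyl C9 on C5. That loop is the moving part. No bond forms or breaks: this is a morpholine ring moving out of its chair. The chair is the one in which C1 on C2 is axial, C4 on N3 is equatorial and C9 on C5 is equatorial. A neural network potential named OrbMol v2 yielded geometries and energies.

The forecaster first noted that the methyl groups on C2 and C5 lay on opposite faces, so every chair had to hold a methyl axial. That put some strain into the start already, with C1 leaning across the ring towards the axial hydrogen on C5 and the axial lone pair on N3, though the forecaster judged the contact mild, as the ring oxygen carried no hydrogen and the partner on nitrogen was only a lone pair; the first reason was mistaken, since the oxygen sits next to C2 and its short bonds bring C1 closer to the hydrogen on C5. An unsubstituted ring of this kind served as the baseline, placed a little below cyclohexane on account of its short carbon–oxygen and carbon–nitrogen bonds and the cheap torsions around oxygen and nitrogen. In the twist-boat, the reasoning ran, C1 could turn outward into a pseudo-equatorial position while C9 stayed roughly equatorial, releasing the axial strain and pulling the end point down. The transition region was granted only part of that relief, so the barrier was taken to fall by less than the end point did. C4 was pictured staying outward throughout, with the neighbouring amide hydrogen keeping its bond to the lone pair on N3 and adding at most a touch to the barrier, and the thiophene and primary amide were set aside as remote spectators.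

Now the calculation. A chair lies at the start and a twist-boat at the end. The total pucker of the ring moves from 0.57 Å through 0.60 Å at the saddle point to 0.75 Å. The angle sum at N3 goes from about 335° in the chair to 331° at the transition state and to about 340° in the twist-boat.

On to the energies. Energies are gas-phase electronic energy, counted from the starting minimum. The climb to the saddle point takes a 10.5 kcal/mol barrier. The barrier is that of a single starting conformer. On the barrier the forecaster named 9.5 kcal/mol, which is 1.0 kcal/mol too low. The second minimum sits 6.3 kcal/mol above the first. The guess of 4.8 kcal/mol for the end minus the start was 1.5 kcal/mol too low. From the end of the path, the ring faces a barrier of 4.2 kcal/mol for the way back. The potential approximates ωB97M-V in def2-TZVPD. A chair with an axial group need not be the lower of the ring's two chairs. This is the first leg of a ring inversion; the way on to the other chair was not computed.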